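`C/[N+:9]([CH2-:8])=[CH:7]/C#N.FC(F)(F)[C:1]#[CH:6]>>C[N:9]1[CH2:8][CH:6]=[C:1](C(F)(F)F)[C@@H:7]1C#N`

`C/[N+:9]([CH2-:8])=[CH:7]/C#N.N#C[C:1]#[CH:6]>>C[N:9]1[CH2:8][CH:6]=[C:1](C#N)[C@H:7]1C#N`

The two reactions shown share their class: either one, taken from left to right as drawn, is a 1,3-dipolar cycloaddition of an azomethine ylide to an alkyne.

Both the trifluoromethyl member and the cyano member have the same azomethine ylide on the left-hand side: N9 carries a methyl group, a methylene end C8 with the formal negative charge, and a double bond to C7, which bears a cyano group. Its partner on the left-hand side is a terminal alkyne, C1 triple-bonded to C6, with a hydrogen on C6. On the right-hand side of each reaction stands a single molecule, a five-membered ring of N9, C8, C6, C1 and C7. The right-hand side has two bonds that the left-hand side lacks: C7-C1 forms and C8-C6 forms, so the ring closes. No bond breaks. C1-C6 is a triple bond on the left and a double bond in the ring; the carbon-nitrogen double bond at N9 is a single bond on the right, and the formal charges are gone. The one group that is changed is the substituent on C1: trifluoromethyl in the trifluoromethyl member, a second cyano group in the cyano member. On both sides it sits directly on C1, an atom whose bonds change; in the ring, C1 is bonded to C7 and C6.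

Reaction energies are ranked with their signs, the more negative being the lower, and not ranked at 1.0 kcal/mol or less apart; the structures of reactants and products were optimised once, at B3LYP-D3(BJ)/def2-SVP, and both levels use them; only the level changes; the reaction energies stay electronic and in the gas phase; both reaction energies are defined alike: the difference between the separate, relaxed molecules of the two sides, with the left-hand side subtracted.

The trifluoromethyl member's reaction energy at B3LYP/def2-SVP amounts to -72.7 kcal/mol, the cyano member's to -66.2 kcal/mol, so that the trifluoromethyl member lies 6.5 kcal/mol lower.

For the reaction energy at B3LYP-D3(BJ)/def2-SVP the calculation returns -79.4 kcal/mol for the trifluoromethyl member and -72.5 kcal/mol for the cyano member: the trifluoromethyl member is lower in reaction energy by 6.9 kcal/mol.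

The difference, the cyano member's reaction energy less the trifluoromethyl member's, is what a formal exchange would cost or give: the cyano member's reaction forwards together with the trifluoromethyl member's backwards.

The shifts from B3LYP/def2-SVP to B3LYP-D3(BJ)/def2-SVP are -6.7 kcal/mol (the trifluoromethyl member) and -6.3 kcal/mol (the cyano member); the difference was +6.5 kcal/mol and becomes +6.9 kcal/mol: a change of 0.4 kcal/mol.

For 876 counted pairs from 582 reactions of the class, a pair's difference changes by a median of 0.6 kcal/mol, against 7.5 kcal/mol for a reaction energy alone, both as sizes; in eight pairs out of ten the change is 1.2 kcal/mol or less; a lower member is named at B3LYP/def2-SVP in 784 pairs; at B3LYP-D3(BJ)/def2-SVP that member stays lower in 755, gives way in none, and the call is too close in 29; this pair is one of the pairs counted for the class.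

Given a further pair from this class, the difference at B3LYP/def2-SVP is kept as the estimate at B3LYP-D3(BJ)/def2-SVP, with 1.2 kcal/mol either way covering eight cases out of ten; of the 784 ranked pairs the ranking survives in 755; a difference changes by 0.6 kcal/mol in the median, a reaction energy on its own shifts by 7.5 kcal/mol: at least twice as much; the accuracy of either level is not what these counts test.

For this pair the rule is off by 0.4 kcal/mol, a miss within the 1.2 kcal/mol that covers eight pairs in ten; at B3LYP/def2-SVP as at B3LYP-D3(BJ)/def2-SVP, the lower reaction energy belongs to the trifluoromethyl member.

How often such an estimate holds was counted on some computed cases of the class; for further cases it may hold less often.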